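Notes to self on what "the barrier" means for one cycloaddition. Start with the drawn structures. The ylide `C/[N+:6]([CH2-:9])=[CH:2]\C#N` has a cyano group on C2, a methyl group on N6 and a bare methylene end at C9. The alkene `COC(=O)[CH:4]=[CH2:3]` carries its methyl ester on C4, and C3 is the terminal methylene. C2-C3 forms and C9-C4 forms, and the product `COC(=O)[C@@H]1C[C@H](C#N)N(C)C1` is a five-membered ring holding one nitrogen. The transition state studied is the endo one with the acrylate s-cis.

What would one say without numbers? The forecaster reasoned that the ylide is high in energy and the acrylate a reactive partner, so that the intrinsic barrier should be small for a cycloaddition. It reasoned that the cyano group would take away some nucleophilicity, and that bringing two neutral molecules together should cost something. For the reaction energy the forecaster argued that two pi bonds become two sigma bonds and that a charge-separated ylide is quenched to a neutral amine. It thought that the lost cyano conjugation should take something back.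

Convention before any energy: energies are given in electronic energy at ωB97M-V/def2-TZVP//B3LYP-D3(BJ)/def2-SVP in the gas phase, unless something else is named, and a barrier is counted from the separated molecules. For the saddle point the calculation gives a barrier in electronic energy above the separated molecules at ωB97M-V/def2-TZVP//B3LYP-D3(BJ)/def2-SVP in the gas phase that comes to -5.4 kcal/mol. The blind forecast of 10.0 kcal/mol for the barrier in electronic energy above the separated molecules at ωB97M-V/def2-TZVP//B3LYP-D3(BJ)/def2-SVP in the gas phase came out 15.4 kcal/mol too high. The product side comes with a reaction energy of -63.5 kcal/mol in electronic energy between the separate, relaxed molecules of the two sides at ωB97M-V/def2-TZVP//B3LYP-D3(BJ)/def2-SVP in the gas phase. On that quantity, the blind forecast of -45.0 kcal/mol for the reaction energy in electronic energy between the separate, relaxed molecules of the two sides at ωB97M-V/def2-TZVP//B3LYP-D3(BJ)/def2-SVP in the gas phase came out 18.5 kcal/mol too high.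

Now the kind of energy, same saddle point, same zero. Adding zero-point energy leaves a barrier in electronic energy with zero-point energy above the separated molecules at ωB97M-V/def2-TZVP//B3LYP-D3(BJ)/def2-SVP in the gas phase that comes to -3.6 kcal/mol. The enthalpy version is a barrier in enthalpy above the separated molecules at ωB97M-V/def2-TZVP//B3LYP-D3(BJ)/def2-SVP in the gas phase that comes to -4.2 kcal/mol. The step to free energy changes the sign, with a barrier in free energy (harmonic, 1 atm) above the separated molecules at ωB97M-V/def2-TZVP//B3LYP-D3(BJ)/def2-SVP in the gas phase that comes to 9.4 kcal/mol. As a shift, going from electronic energy to free energy (harmonic, 1 atm) at B3LYP-D3(BJ)/def2-SVP in the gas phase raises the barrier, counted from the separated molecules, by 14.7 kcal/mol. The low-mode treatment after Grimme places each vibration's entropy between that of a harmonic oscillator and that of a free rotor, closer to the rotor the softer the vibration, while zero-point energy and enthalpy stay harmonic. With it I get a barrier in free energy (low modes after Grimme, 1 atm) above the separated molecules at ωB97M-V/def2-TZVP//B3LYP-D3(BJ)/def2-SVP in the gas phase that comes to 10.0 kcal/mol. Changing the standard state as well yields a barrier in free energy (low modes after Grimme, 1 M) above the separated molecules at ωB97M-V/def2-TZVP//B3LYP-D3(BJ)/def2-SVP in the gas phase that comes to 8.1 kcal/mol.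

Finally the starting point of the count. The two partners form a complex ahead of the saddle point, and from there the climb is a barrier in electronic energy above the complex of the two partners at ωB97M-V/def2-TZVP//B3LYP-D3(BJ)/def2-SVP in the gas phase that comes to 2.2 kcal/mol. The free-energy counterpart from the same zero is a barrier in free energy (harmonic, 1 atm) above the complex of the two partners at ωB97M-V/def2-TZVP//B3LYP-D3(BJ)/def2-SVP in the gas phase that comes to 4.2 kcal/mol. On the distance between the two zeros, counted from the complex of the two partners the barrier in electronic energy at B3LYP-D3(BJ)/def2-SVP in the gas phase is 10.5 kcal/mol higher than counted from the separated molecules. Keep basis-set superposition in mind: with a double-zeta basis, partners that sit close use each other's basis functions, so the complex and the saddle point both come out a few kcal/mol too low relative to the separated molecules.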